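I read the drawing first: `COC(=O)[C:7]1=[CH:1][CH:9]=[CH:2]C1.FC(F)[CH:5]=[O:3]>>COC(=O)[C@@:7]12C[C@@H:2]([CH:9]=[CH:1]1)[O:3][C@@H:5]2C(F)F`. C7 carries the ester group. C7 is also bonded to the ring methylene, and so is C2. C5 is the aldehyde carbon, with the difluoromethyl group on it and O3 double-bonded to it. C1 and C9 each carry one hydrogen. So the ends of the diene are C7 and C2, and the ends of the carbonyl group are C5 and O3.

The step drawn here, read from left to right, is a hetero-Diels-Alder reaction of a diene with a heterodienophile.

C7-C5 forms. C2-O3 forms. C1-C9 rises to a double bond. C7-C1 drops to a single bond, and C9-C2 drops to a single bond. C5-O3 drops to a single bond too. The reacting atoms form a ring of six atoms in an exo transition state.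

How high is the climb? The forecaster assumed a diene tied into a ring to be ready to react. It reasoned that the difluoromethyl group would make C5 a good electrophile. It judged a carbonyl group to be a weaker two-atom partner than an alkene. It thought the new quaternary centre at C7 would cost something.

And the energy of the whole step? The forecaster reasoned that trading a carbon-oxygen pi bond and a carbon-carbon pi bond for two new single bonds would pay. It expected less gain than in an all-carbon case, and it thought the bicyclic product would give some of that back.

I stop there and turn to the calculation. What follows is electronic energy at ωB97M-V/def2-TZVP on geometries from B3LYP-D3(BJ)/def2-SVP in the gas phase, with each barrier counted from the separated molecules, wherever nothing else is named. The saddle point lies at a barrier that comes to 15.6 kcal/mol above the separated molecules, in electronic energy at ωB97M-V/def2-TZVP//B3LYP-D3(BJ)/def2-SVP in the gas phase. The blind forecast of 21.0 kcal/mol for the barrier in electronic energy above the separated molecules at ωB97M-V/def2-TZVP//B3LYP-D3(BJ)/def2-SVP in the gas phase turned out 5.4 kcal/mol too high.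

Now I keep the geometries and change the level. On the geometries optimised at B3LYP-D3(BJ)/def2-SVP, the saddle point's and those of the minima on both sides, the barrier in electronic energy above the separated molecules in the gas phase comes to 11.8 kcal/mol at B3LYP-D3(BJ)/def2-SVP, 14.3 kcal/mol at M06-2X/6-311+G(d,p), 11.4 kcal/mol at M06-2X/6-31G(d), 19.4 kcal/mol at ωB97X-D/def2-TZVP and 15.6 kcal/mol at ωB97M-V/def2-TZVP. I commit to one reference, the geometry's own level, and take the shifts in turn. From B3LYP-D3(BJ)/def2-SVP to M06-2X/6-31G(d)//B3LYP-D3(BJ)/def2-SVP the barrier, counted from the separated molecules, moves by 0.4 kcal/mol: the two values count as about the same; both barriers are in electronic energy in the gas phase. Next, from B3LYP-D3(BJ)/def2-SVP to M06-2X/6-311+G(d,p)//B3LYP-D3(BJ)/def2-SVP the barrier, counted from the separated molecules, rises by 2.5 kcal/mol; both barriers are in electronic energy in the gas phase. And from B3LYP-D3(BJ)/def2-SVP to ωB97X-D/def2-TZVP//B3LYP-D3(BJ)/def2-SVP the barrier, counted from the separated molecules, rises by 7.6 kcal/mol; both barriers are in electronic energy in the gas phase.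

Last question: where does the step lead? The path ends with a reaction energy of -8.4 kcal/mol between the minima at the two ends of the path, in electronic energy at ωB97M-V/def2-TZVP//B3LYP-D3(BJ)/def2-SVP in the gas phase. The geometry's own level gives a reaction energy of -2.6 kcal/mol between the minima at the two ends of the path, in electronic energy at B3LYP-D3(BJ)/def2-SVP in the gas phase. I also note a reaction energy of -14.1 kcal/mol between the separate, relaxed molecules of the two sides, in electronic energy at ωB97M-V/def2-TZVP//B3LYP-D3(BJ)/def2-SVP in the gas phase. The blind forecast of -14.0 kcal/mol for the reaction energy in electronic energy between the separate, relaxed molecules of the two sides at ωB97M-V/def2-TZVP//B3LYP-D3(BJ)/def2-SVP in the gas phase turned out 0.1 kcal/mol too high, which counts as a hit.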